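The bonds that have to be made and broken are those of the drawn reaction `Br[C:3]#[N+:5][O-:6].O=C1C=C(Br)C(=O)[CH:2]=[CH:7]1>>O=C1C=C(Br)C(=O)[C@@H:2]2[C:3](Br)=[N:5][O:6][C@H:7]12`. C3-C2 forms and O6-C7 forms; these are the two new bonds. No pair of atoms comes apart in the step. C3-N5 is drawn as a triple bond in the reactant and as a double bond in the product, and C2-C7 drops to a single bond.

On the left stands a nitrile oxide, a chain of bromine, C3, N5 and O6, with a formal plus charge on N5 and a formal minus charge on O6. C3 carries the bromine atom and keeps it through the step. The partner is a bromobenzoquinone, a six-membered ring with two carbonyl groups placed opposite each other. Its ring holds two carbon-carbon double bonds. One of them carries the second bromine atom and stays as drawn. The other is C2-C7, with a hydrogen atom on each of its carbons, and the nitrile oxide adds across it.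

C3 and O6 stand at the two ends of the three-atom unit that adds. The drawn product joins C3 to C2, the ring carbon whose neighbouring carbonyl group is attached to the bromine-bearing carbon, and O6 to C7, the ring carbon on the other carbonyl group. At the saddle point the reacting atoms C2, C3, N5, O6 and C7 form a ring of five atoms. In the product both formal charges are gone, N5 is bonded doubly to C3 and singly to O6, and C2 and C7 stand as drawn stereocentres, each with its hydrogen atom.

Energies are electronic, at B3LYP-D3(BJ)/def2-SVP; the barrier is counted from the complex of the two partners; each number in a solvent rests on single points at the gas-phase geometries and is set against the gas phase; 0.5 kcal/mol or less counts as about the same. The calculation gives the cycloaddition a barrier of 11.1 kcal/mol in the gas phase. With the conductor-like model, acetonitrile raises the barrier by 0.1 kcal/mol; toluene leaves it unchanged to the tenth of a kcal/mol: both count as about the same as in the gas phase. With SMD, acetonitrile lowers the barrier by 0.3 kcal/mol; toluene raises it by 0.1 kcal/mol: both count as about the same as in the gas phase. For each solvent the two continuum models, the conductor-like one and SMD, give barriers within 0.5 kcal/mol of each other. The charges are IAO charges. The labelled atoms are C3, N5 and O6 of the nitrile oxide and C2 and C7 of the quinone; at them C3-C2 and O6-C7 form, C3-N5 is drawn double in the product, and C2-C7 drops to a single bond. At the transition state the labelled atoms bear 0.20 e less charge, signs aside, than at the reactant end of the path. Take 100 steps computed alike whose labelled atoms bear over 0.10 e less charge, signs aside, at the transition state: acetonitrile in the conductor-like model lowers the barrier in 30 of them, leaves it about the same in 35 and raises it in 35; this step is among the 35 with about the same barrier; in SMD acetonitrile leaves this step's barrier about the same.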